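`C[S:4]C(F)(F)F.C1CC1[C:5](=[O:3])[O:8][OH:7]`

The bonds S4-O7 and H7-O3 have to be made and the bonds O7-H7 and O7-O8 broken in `C[S:4]C(F)(F)F.C1CC1[C:5](=[O:3])[O:8][OH:7]>>C[S@@:4](C(F)(F)F)=[O:7].C1CC1[C:5]([OH:3])=[O:8]`. The step drawn here, read from left to right, is an oxidation of a sulfide or thiophene at sulfur by a peracid. The sulfide `C[S:4]C(F)(F)F` has one reacting atom, S4, which carries two carbon substituents: a methyl group and a trifluoromethyl group. In this reactant S4 has no bond to oxygen. The peracid `[O:3]=[C:5]([O:8][OH:7])C1CC1` is built on C5, which carries a cyclopropyl group, a three-membered carbon ring joined to C5 through one of its ring carbons. C5 also bears two oxygens: O3 by a double bond and O8 by a single bond. O8 is joined to O7 by a single oxygen-oxygen bond, and O7 carries H7. The reacting atoms of this molecule therefore form the chain O3, C5, O8, O7, H7. O7 is the atom that passes to sulfur: the O7-O8 bond breaks and the S4-O7 bond forms. H7 leaves O7 as well: the O7-H7 bond breaks and the H7-O3 bond forms. Between C5 and its two oxygens, O8-C5 rises to a double bond and C5-O3 drops to a single bond. The bonds of the cyclopropyl ring, the methyl group and the trifluoromethyl group stand outside these changes. The products are the sulfoxide `C[S@:4](=[O:7])C(F)(F)F`, in which S4 now bears O7 as a third substituent and is drawn with a defined configuration, and the carboxylic acid `[O:8]=[C:5]([OH:3])C1CC1`, in which O3 now bears the former H7 and O8 is the doubly bonded oxygen. Geometries from B3LYP-D3(BJ)/def2-SVP; on them electronic energies in the gas phase, barriers from the separated molecules. This step's barrier reads 16.6 kcal/mol at B3LYP/def2-SVP and 13.1 kcal/mol at B3LYP-D3(BJ)/def2-SVP, a move by -3.5 kcal/mol. Its class, 68 steps computed alike, has a median of -3.8 kcal/mol for that change, with eight of ten from -5.6 kcal/mol to -3.2 kcal/mol: this step lies inside that span. Add the class's median to a barrier at B3LYP/def2-SVP: in eight of ten or more of these steps the sum lay within 1.8 kcal/mol of the barrier at B3LYP-D3(BJ)/def2-SVP; on a next step of the class allow for as much. This step's own sum, 12.8 kcal/mol, misses its barrier at B3LYP-D3(BJ)/def2-SVP by 0.3 kcal/mol: within the allowance; taken as it is, the barrier at B3LYP/def2-SVP misses that at B3LYP-D3(BJ)/def2-SVP by 3.5 kcal/mol; this step is itself among the 68 steps counted.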